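Question: for the rearrangement `O=[C:8]1[C@@H]2[CH2:7][C@@H:2]2[O:6][CH2:3]1>>[O-][C:8]1=[CH:3][O+:6]=[CH:2][C@H]1[CH3:7]`, what would somebody who sees only the structures forecast for the saddle point and the barrier, and what does the calculation give?

The forecaster thought at once of a hydrogen shift coupled to the opening of a three-membered ring, with no help from outside the molecule. The forecaster reasoned that the opening of the small ring would be the only driving force. The forecaster argued that the electrons set loose by the ring opening would have to be taken up by a positive ring oxygen and a negative oxygen on C8. Such a separation of charge was expected to be costly in a medium that offers no support. The forecaster judged that the hydrogen would be only weakly acidified by the neighbouring carbonyl group, and it reasoned that the distance to the receiving carbon would make the cyclic arrangement awkward. The forecaster concluded that the product should lie high above the reactant, so the transition state should already carry the charge separation and should be late. The bond from the hydrogen to its old carbon was therefore expected to be well stretched, and the bond to its new carbon was expected to be close to made. The barrier was expected to exceed that of a simple sigmatropic shift.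

Now the structures as drawn. The reactant `O=[C:8]1[CH2:3][O:6][C@H:2]2[CH2:7][C@@H]12` is a bicycle in which a cyclopropane shares an edge with a five-membered ring that holds O6 and the carbonyl carbon C8. C3 is the methylene carbon between O6 and C8, and it bears H3. Three bonds change as drawn. C3-H3 breaks. C2-C7 breaks, which opens the cyclopropane. C7-H3 forms, which turns C7 into a methyl carbon. In the product `[CH3:7][C@@H]1[CH:2]=[O+:6][CH:3]=[C:8]1[O-]` the bond O6-C2 rises to a double bond, C8-C3 rises to a double bond and the carbonyl bond from C8 to its oxygen drops to a single bond, with a formal positive charge on O6 and a formal negative charge on the oxygen attached to C8. The reacting atoms H3, C3, O6, C2 and C7 form a ring of five atoms at the transition state.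

In the reactant the calculation gives C3-H3 measuring 1.10 Å in the reactant as the data set optimised it and C2-C7 measuring 1.48 Å. At the saddle point it gives lengths of 1.41 Å for C7-H3 and 1.95 Å for C2-C7 and 1.46 Å for C3-H3 at the transition state, with a single imaginary frequency of 1607i cm-1. In the product it gives C7-H3 measuring 1.09 Å in the product as the data set optimised it.

How far has each bond come? A word on the measures: the charges are IAO charges and the bond orders are of Wiberg's kind, in the IAO basis, at B3LYP-D3(BJ)/def2-SVP on the data set's geometries. By this measure C7-H3 has made 51% of its change in bond order at the transition state, and C3-H3 has made 55% of its change in bond order. On the two bonds to hydrogen: at the transition state, C3-H3 and C7-H3 are about equally far along. For the ring bond, C2-C7 has made 59% of its change in bond order at the transition state. Over all three, the three forming and breaking bonds have made 55% of their change in bond order on average, and the calculation gives a synchronicity of 0.96 at the transition state. For two of the remaining bonds it gives O6-C2 with a bond order of 1.25 at the transition state and C8-C3 with a bond order of 1.06. For the receiving carbon the calculation gives -0.28 e on C7 in the reactant as the data set optimised it and -0.41 e on C7 at the transition state.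

How high is the saddle point? On the convention: barriers are counted from the reactant as the data set optimised it; unless something else is named they are given in electronic energy, in the gas phase, at ωB97X-D3/def2-TZVP. The energies at ωB97X-D3/def2-TZVP are those of the data set of Grambow, Pattanaik and Green; the set checked that the motion of the imaginary mode fits the bonds that change and reports no path followed down from the saddle point; bond orders, charges and any energy named at B3LYP-D3(BJ)/def2-SVP are ours, on the data set's geometries. The calculation gives a 74.8 kcal/mol barrier in electronic energy at ωB97X-D3/def2-TZVP in the gas phase (above the reactant as the data set optimised it). For the balance of the two sides it gives a reaction energy of 29.4 kcal/mol in electronic energy at ωB97X-D3/def2-TZVP in the gas phase (between the two sides as the data set optimised them). For the back reaction it gives a 45.4 kcal/mol reverse barrier in electronic energy at ωB97X-D3/def2-TZVP in the gas phase (above the product as the data set optimised it).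

Now the verdicts, item by item. On the barrier: the blind forecast of 76.0 kcal/mol for the barrier in electronic energy at ωB97X-D3/def2-TZVP in the gas phase (above the reactant as the data set optimised it) came out 1.2 kcal/mol too high, which counts as a hit. On the position of the saddle point: the blind forecast that the transition state would be late does not hold: the saddle point is central. On the forming bond to hydrogen: the blind forecast of 1.28 Å for C7-H3 at the transition state came out 0.13 Å too short, which counts as a hit. On the breaking bond to hydrogen: the forecast of 1.48 Å for C3-H3 came out 0.02 Å too long, which counts as a hit.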